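The bonds to be made and broken, named by their atom labels, are read from the labelled reaction `C[C:6](C[C@@H:9](N)[CH:5]=O)=[O:7]>>C[C:6]1([O:7][CH:5]=O)C[CH:9]1N`. A class here gathers steps in which the same bonds change; in this step a carbon-carbon bond forms, a carbon-oxygen bond forms, a carbon-carbon bond breaks and a carbon-oxygen double bond becomes a single bond; its fellow members are steps that start from one molecule, from two public data sets, recomputed here. Of a structure only the changing bonds, and which of them have an atom in common, decide on membership; 10 non-hydrogen atoms is the largest member's size. The reactant `C[C:6](=[O:7])C[C@@H:9](N)[CH:5]=O` is an open-chain keto aldehyde. C6 is its ketone carbon, which bears a methyl group and is doubly bonded to O7. A methylene group links C6 to C9, a stereocentre that bears an amino group and a hydrogen. C9 is also bonded to C5, the aldehyde carbon, which carries a hydrogen and a carbonyl oxygen of its own. The new bond C9-C6 forms between the two carbons on either side of the methylene group, and C9-C5 breaks, which detaches the aldehyde carbon from C9. C5-O7 forms, and C6-O7 drops to a single bond. At the saddle point the reacting atoms C5, C6, O7 and C9 form a ring of four atoms. The product `C[C:6]1([O:7][CH:5]=O)C[CH:9]1N` holds a new cyclopropane ring made up of C6, C9 and the methylene carbon. In it C6 bears the methyl group and O7, C9 bears the amino group and a hydrogen, and C5 is the carbon of a formate ester group on O7. The two barriers are taken from the minimum at the reactant end of the path; one level serves throughout, B3LYP-D3(BJ)/def2-SVP in the gas phase, for geometries and harmonic frequencies too; in this class one molecule passes through the saddle point. The energy that vibrations keep at absolute zero, the zero-point energy, differs between starting point and saddle point: that difference is added to the electronic barrier. In electronic energy the barrier is 68.0 kcal/mol, with zero-point energy 66.4 kcal/mol: this step's correction comes to -1.6 kcal/mol. -2.3 kcal/mol is the median correction over 118 of the class's steps, and -3.8 kcal/mol to -1.5 kcal/mol holds four in five of them; the step told here lies inside that range. A margin of 1.5 kcal/mol around the electronic barrier less 2.3 kcal/mol took in at least four in five of these steps: keep it for a further step. On this step the rule predicts 65.7 kcal/mol, the calculation finds 66.4 kcal/mol, 0.7 kcal/mol away, inside the margin.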